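Two furans stand side by side here: `CCc1ccco1` with an ethyl group and `COc1ccco1` with a methoxy group. Both meet the same aldehyde, `CC(=O)OC[CH:2]=[O:9]`, whose carbonyl carbon C2 carries an acetoxymethyl group. With labels on the reacting atoms, the ethyl member reads `CC[c:8]1o[cH:3][cH:5][cH:4]1.CC(=O)OC[CH:2]=[O:9]>>CC[C@:8]12O[C@H:3]([CH:5]=[CH:4]1)[C@H:2](COC(C)=O)[O:9]2`.

The ring carbon C8 carries the varied group. C8-O9 forms at this carbon. The other ring carbon bonded to the ring oxygen, C3, carries a hydrogen, and C3-C2 forms there. As drawn, C2-O9 drops to a single bond, C3-C5 and C4-C8 drop to single bonds, and C5-C4 rises to a double bond. The one change in the pair sits directly on an atom that forms a new bond.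

What does putting methoxy in place of ethyl on C8 do to the barrier? The setting, unless another is named: electronic energy, ωB97M-V/def2-TZVP//B3LYP-D3(BJ)/def2-SVP, the gas phase, with a barrier measured from the separated molecules. In the calculation, from the ethyl member to the methoxy member the barrier in electronic energy above the separated molecules at ωB97M-V/def2-TZVP//B3LYP-D3(BJ)/def2-SVP in the gas phase goes down by 7.0 kcal/mol, from 19.0 kcal/mol to 12.0 kcal/mol.

What do the two transition states look like? Each is endo, with its reacting atoms in a ring of six atoms. Bond orders are Wiberg bond orders in the IAO basis, at B3LYP-D3(BJ)/def2-SVP.

The new bond on the carbon with the varied group comes up for inspection now. At the saddle points, C8-O9 at the transition state of the ethyl member, 2.06 Å, is shorter than that bond at the transition state of the methoxy member, 2.20 Å. In terms of bond order, the share of its change in bond order that C8-O9 has made at the transition state of the methoxy member, 25%, is smaller than that at the transition state of the ethyl member, 36%.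

Then comes C3-C2, the new bond at the carbon with the hydrogen. Here C3-C2 at the transition state of the ethyl member, 1.86 Å, is longer than that bond at the transition state of the methoxy member, 1.82 Å. For the bond order, the share of its change in bond order that C3-C2 has made at the transition state of the ethyl member, 64%, and that at the transition state of the methoxy member, 65%, are about the same.

Which of the two new bonds has come further in each member? At the transition state of the ethyl member, C8-O9 is less advanced than C3-C2, and at the transition state of the methoxy member, C8-O9 is less advanced than C3-C2. Where does each saddle point stand on its path? Here the transition state is central in both members.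

Where does the step end? Both products are bridged bicycles, the ethyl one being `CC[C@@]12C=C[C@@H](O1)[C@H](COC(C)=O)O2` and the methoxy one `CO[C@]12C=C[C@H](O1)[C@@H](COC(C)=O)O2`. For these two, the reaction energy in electronic energy between the separate, relaxed molecules of the two sides at ωB97M-V/def2-TZVP//B3LYP-D3(BJ)/def2-SVP in the gas phase for the methoxy member, -8.5 kcal/mol, is lower than that for the ethyl member, -3.2 kcal/mol.

Does the C8-O9 distance at the transition state go along with the barrier in this pair?

In this pair the lower barrier in electronic energy above the separated molecules at ωB97M-V/def2-TZVP//B3LYP-D3(BJ)/def2-SVP in the gas phase goes with the longer C8-O9 distance at the transition state.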